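Which bonds have to be made and broken in `FC(F)[CH2:9][OH:7].CC(C)[N:5]=[CH2:2]>>FC(F)[CH:9]=[O:7].CC(C)[NH:5][CH3:2]`? H9-C2 and H7-N5 form, while H9-C9 and O7-H7 break. C9-O7 rises to a double bond and C2-N5 drops to a single bond. As drawn, from left to right, this step is an uncatalysed transfer of two hydrogens from an alcohol to an imine.

A sceptic asks what the phrase "the barrier" means for this saddle point. Which kind of energy is meant? Counted from what zero? How far does the number move when either choice changes?

Before any height can be quoted, the convention has to be named: what follows is electronic energy at ωB97M-V/def2-TZVP on geometries from B3LYP-D3(BJ)/def2-SVP in the gas phase, with each barrier counted from the separated molecules, wherever nothing else is named. The saddle point then presents a barrier that comes to 28.2 kcal/mol above the separated molecules, in electronic energy at ωB97M-V/def2-TZVP//B3LYP-D3(BJ)/def2-SVP in the gas phase.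

Bare electronic energy leaves the vibrations of the molecules out of the count. What does zero-point energy do? The calculation reports a barrier that comes to 27.0 kcal/mol above the separated molecules, in electronic energy with zero-point energy at ωB97M-V/def2-TZVP//B3LYP-D3(BJ)/def2-SVP in the gas phase. Enthalpy is the next kind to check, and here the saddle point carries a barrier that comes to 26.3 kcal/mol above the separated molecules, in enthalpy at ωB97M-V/def2-TZVP//B3LYP-D3(BJ)/def2-SVP in the gas phase. What happens once free energy is the measure? The computed result is a barrier that comes to 39.5 kcal/mol above the separated molecules, in free energy (harmonic, 1 atm) at ωB97M-V/def2-TZVP//B3LYP-D3(BJ)/def2-SVP in the gas phase. The treatment of the low modes needs questioning next, and its replacement yields a barrier that comes to 40.3 kcal/mol above the separated molecules, in free energy (low modes after Grimme, 1 atm) at ωB97M-V/def2-TZVP//B3LYP-D3(BJ)/def2-SVP in the gas phase.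

Both of these free energies refer to a gas at a fixed pressure. The standard state of a free energy for dissolved molecules is a fixed concentration of unit molarity, in place of that fixed gas pressure. On that footing the harmonic treatment delivers a barrier that comes to 37.6 kcal/mol above the separated molecules, in free energy (harmonic, 1 M) at ωB97M-V/def2-TZVP//B3LYP-D3(BJ)/def2-SVP in the gas phase. The low-mode treatment brings a barrier that comes to 38.4 kcal/mol above the separated molecules, in free energy (low modes after Grimme, 1 M) at ωB97M-V/def2-TZVP//B3LYP-D3(BJ)/def2-SVP in the gas phase.

All of these count from the separated molecules. The two molecules can also form a complex, and the count may start from that minimum instead. Starting there, the saddle point stands out with a barrier that comes to 38.8 kcal/mol above the complex of the two partners, in electronic energy at ωB97M-V/def2-TZVP//B3LYP-D3(BJ)/def2-SVP in the gas phase. Free energy from the same zero brings a barrier that comes to 38.6 kcal/mol above the complex of the two partners, in free energy (harmonic, 1 atm) at ωB97M-V/def2-TZVP//B3LYP-D3(BJ)/def2-SVP in the gas phase. How far apart do the two zeros lie? Counted from the complex of the two partners the barrier in electronic energy at B3LYP-D3(BJ)/def2-SVP in the gas phase is 15.8 kcal/mol higher than counted from the separated molecules. One caution: in a basis of this size each partner borrows the other's basis functions once the two are close, which lowers the complex and the transition state by a few kcal/mol against the separated molecules (basis-set superposition).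

Where does the step lead? The step ends with a reaction energy that comes to 10.2 kcal/mol between the minima at the two ends of the path, in electronic energy at B3LYP-D3(BJ)/def2-SVP in the gas phase. The path carries a reaction energy that comes to 10.4 kcal/mol between the minima at the two ends of the path, in electronic energy at ωB97M-V/def2-TZVP//B3LYP-D3(BJ)/def2-SVP in the gas phase.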